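Groups first. I look at the drawn reaction: `C=[C:9](C)[CH:6]=[C:5]=[CH:2][NH2:8]>>C=[CH:9]C.[H]/[N:8]=[CH:2]/[C:5]#[CH:6]`. C9 carries a methyl group and a methylene end, and it is joined to C6. C6 carries one hydrogen and opens a run of two cumulated double bonds, through C5 to C2. C2 carries one hydrogen and the nitrogen N8. N8 bears two hydrogens, and one of them is H8.

Now the bonds. H8 moves from N8 to C9. C9-H8 forms. N8-H8 breaks. C9-C6 breaks as well, and the chain comes apart into two molecules. N8-C2 rises to a double bond. C2-C5 drops to a single bond. C6-C5 rises to a triple bond. At the saddle point the reacting atoms form a ring of six atoms: H8, N8, C2, C5, C6 and C9.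

The saddle point and the minima on both sides were optimised at B3LYP-D3(BJ)/def2-SVP. Every other level I use here is a single point on those structures. I write down my questions. How high is the saddle point at the level of its own geometry? What do the other levels give for it? What reaction energy does each level give? What shift does each level bring against the geometry's own?

I start with the convention: what follows is electronic energy at B3LYP-D3(BJ)/def2-SVP in the gas phase wherever nothing else is named, with each barrier counted from the minimum at the reactant end of the path. The step faces a barrier in electronic energy above the minimum at the reactant end of the path at B3LYP-D3(BJ)/def2-SVP in the gas phase that comes to 76.6 kcal/mol. I take the levels one at a time. Next comes a barrier in electronic energy above the minimum at the reactant end of the path at B3LYP/def2-SVP//B3LYP-D3(BJ)/def2-SVP in the gas phase that comes to 78.4 kcal/mol. I move to another name and another basis set, and the step shows a barrier in electronic energy above the minimum at the reactant end of the path at M06-2X/def2-TZVP//B3LYP-D3(BJ)/def2-SVP in the gas phase that comes to 83.4 kcal/mol. My remaining level brings a barrier in electronic energy above the minimum at the reactant end of the path at ωB97M-V/def2-TZVP//B3LYP-D3(BJ)/def2-SVP in the gas phase that comes to 83.2 kcal/mol.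

Now the other end of the path. I keep the same order of levels. The step comes with a reaction energy of 29.7 kcal/mol in electronic energy between the minima at the two ends of the path at B3LYP-D3(BJ)/def2-SVP in the gas phase. Next stands a reaction energy of 28.0 kcal/mol in electronic energy between the minima at the two ends of the path at B3LYP/def2-SVP//B3LYP-D3(BJ)/def2-SVP in the gas phase. Then I have a reaction energy of 27.9 kcal/mol in electronic energy between the minima at the two ends of the path at M06-2X/def2-TZVP//B3LYP-D3(BJ)/def2-SVP in the gas phase. My remaining level brings a reaction energy of 26.9 kcal/mol in electronic energy between the minima at the two ends of the path at ωB97M-V/def2-TZVP//B3LYP-D3(BJ)/def2-SVP in the gas phase.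

Last, the shifts. What does the dispersion term do to this barrier? At B3LYP-D3(BJ)/def2-SVP, in electronic energy, the D3(BJ) dispersion term lowers the barrier, counted from the minimum at the reactant end of the path, by 1.8 kcal/mol. I turn to the triple-zeta levels, one at a time. Going from B3LYP-D3(BJ)/def2-SVP to M06-2X/def2-TZVP//B3LYP-D3(BJ)/def2-SVP, in electronic energy in the gas phase, raises the barrier, counted from the minimum at the reactant end of the path, by 6.8 kcal/mol. I finish with the remaining level. Going from B3LYP-D3(BJ)/def2-SVP to ωB97M-V/def2-TZVP//B3LYP-D3(BJ)/def2-SVP, in electronic energy in the gas phase, raises the barrier, counted from the minimum at the reactant end of the path, by 6.6 kcal/mol.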